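Notes to self, one diazo compound and one alkyne. Start with what sits where. The diazo partner `CC[C:6](C)=[N+:4]=[N-:9]` has a methyl group and an ethyl group on C6. C6 is joined to N4, and N4 to the end nitrogen N9, which carries nothing else. The alkyne `[CH:2]#[C:5]C1CC1` has a cyclopropyl ring on C5 and a single hydrogen on C2.

The diazo chain has two ends to attach and the alkyne has two carbons to offer, so there are two ways to join them up. On the path called substituted carbon at carbon, C6-C5 forms and N9-C2 forms, giving `CC[C@]1(C)N=NC=C1C1CC1`. With labels that is `CC[C:6](C)=[N+:4]=[N-:9].C1CC1[C:5]#[CH:2]>>CC[C@:6]1(C)[N:4]=[N:9][CH:2]=[C:5]1C1CC1`. On the path called substituted carbon at nitrogen, C6-C2 forms and N9-C5 forms, giving `CC[C@]1(C)C=C(C2CC2)N=N1`. With labels that is `CC[C:6](C)=[N+:4]=[N-:9].C1CC1[C:5]#[CH:2]>>CC[C@@:6]1(C)[N:4]=[N:9][C:5](C2CC2)=[CH:2]1`. Each path makes two new bonds and closes a five-membered ring holding C6, N4, N9 and both alkyne carbons. C6-N4 drops to a single bond and C2-C5 from a triple to a double bond on either path. The two rings differ in one place: the ring carbon bearing the cyclopropyl group stands next to C6 in one product and next to N9 in the other.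

From the structures alone, what should happen at this fork? The forecaster reasoned that C6 would be the nucleophilic end of the diazo chain. It thought that the cyclopropyl group would act as a mild donor and, probably mistakenly, that C2 would then be the electron-poor alkyne carbon; a donor on C5 should instead make C2 the more electron-rich one. The forecaster argued that donation from C6 into the alkyne should dominate, and that this would pair C6 with C2 and N9 with C5. It expected that the two alkyl groups on C6 would sit badly beside the cyclopropyl ring on C5, and that the slender nitrogen end would tolerate that ring easily. The forecaster expected that the substituted carbon at nitrogen path would have the lower barrier. It guessed a size for the gap between the two barriers as well.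

What follows is electronic energy at ωB97M-V/def2-TZVP on geometries from B3LYP-D3(BJ)/def2-SVP in the gas phase wherever nothing else is named, with each barrier counted from the separated molecules. On the order of the two barriers, the blind forecast that the substituted carbon at nitrogen path would have the lower barrier holds: the barrier in electronic energy above the separated molecules at ωB97M-V/def2-TZVP//B3LYP-D3(BJ)/def2-SVP in the gas phase on the substituted carbon at carbon path, 13.7 kcal/mol, is higher than that on the substituted carbon at nitrogen path, 11.7 kcal/mol. The blind forecast of 3.0 kcal/mol for the gap by which the substituted carbon at nitrogen path would lie below the other, both barriers taken in electronic energy above the separated molecules at ωB97M-V/def2-TZVP//B3LYP-D3(BJ)/def2-SVP in the gas phase, came out 1.0 kcal/mol too large, which counts as a hit.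

What do the two saddle points look like side by side? By bond order is meant the Wiberg bond order in the IAO basis, by charge the IAO charge, at B3LYP-D3(BJ)/def2-SVP. At each saddle point the reacting atoms make a ring of five atoms. One saddle point has lengths of 2.30 Å for C6-C5 and 2.28 Å for N9-C2 at the transition state of the substituted carbon at carbon path. The other has lengths of 2.24 Å for C6-C2 and 2.40 Å for N9-C5 at the transition state of the substituted carbon at nitrogen path. As for where these structures stand along the way, the transition state is early in both paths.

Now the charges, starting with the two atoms of the diazo chain that get compared. The two paths are about the same in the charge on C6 and the charge on N9, all at the transition state. That leaves the alkyne carbons to look at. C5 keeps the cyclopropyl ring and C2 its hydrogen on both paths. At one saddle point the calculation has a charge of -0.07 e on C5 at the transition state of the substituted carbon at carbon path beside a charge of -0.26 e on C2. At the other come a charge of -0.28 e on C2 at the transition state of the substituted carbon at nitrogen path and a charge of -0.06 e on C5.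

What about the two products? The reaction energy in electronic energy between the separate, relaxed molecules of the two sides at ωB97M-V/def2-TZVP//B3LYP-D3(BJ)/def2-SVP in the gas phase on the substituted carbon at carbon path, -60.6 kcal/mol, and that on the substituted carbon at nitrogen path, -60.1 kcal/mol, are about the same.

Setting the two saddle points against each other, the substituted carbon at nitrogen path is favoured over the substituted carbon at carbon path, of the paths computed. In numbers, the barrier in electronic energy above the separated molecules at ωB97M-V/def2-TZVP//B3LYP-D3(BJ)/def2-SVP in the gas phase of the substituted carbon at nitrogen path lies 2.0 kcal/mol below that of the substituted carbon at carbon path. For comparison with the pair of barriers given at the start, the barrier in electronic energy above the separated molecules at B3LYP-D3(BJ)/def2-SVP in the gas phase on the substituted carbon at carbon path, 10.8 kcal/mol, is higher than that on the substituted carbon at nitrogen path, 8.9 kcal/mol.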